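The bonds at stake in `O=[N+]([O-])c1ccc([C:7]#[N+:6][CH2-:2])cc1.COC[C:3]#[CH:5]>>COC[C:3]1=[CH:5][CH2:2][N:6]=[C:7]1c1ccc([N+](=O)[O-])cc1` are C7-C3 and C2-C5, both new on the product side. The step drawn here, read from left to right, is a 1,3-dipolar cycloaddition of a nitrile ylide to an alkyne. The ylide is a chain of three atoms, C7, N6 and C2. C7 is joined to N6 by a triple bond and carries a benzene ring with a nitro group para to it. N6 bears a formal positive charge, and C2 is a methylene end with a formal negative charge. The alkyne is a short ether: C3 and C5 share the triple bond, C5 is the terminal carbon with one hydrogen, and C3 carries a methoxymethyl group. The right side holds one molecule, whose five-membered ring of one nitrogen and four carbons runs through C7, C3, C5, C2 and N6. C7-C3 joins the aryl-bearing end of the ylide to the substituted alkyne carbon, and C2-C5 joins the methylene end to the terminal carbon. No atom pair loses its bond outright on the way across. C7-N6 drops to a double bond, and C3-C5 drops to a double bond. N6 and C2 carry no formal charge on the product side. The two substituted carbons, C7 and C3, are neighbours in the ring, so the aryl and methoxymethyl groups stand on adjacent ring atoms. C2, with its two hydrogens, is the one ring atom held by single bonds alone. Electronic energies in the gas phase are used throughout; by reaction energy is meant the difference between the separate, relaxed molecules of the two sides; both levels are run on one set of geometries, from B3LYP-D3(BJ)/def2-SVP. This step's reaction energy is -96.3 kcal/mol at B3LYP-D3(BJ)/def2-SVP and -89.1 kcal/mol at B3LYP-D3(BJ)/def2-TZVP; that is a shift of +7.2 kcal/mol. Within the class, over 296 counted steps, the shift has its median at +5.6 kcal/mol; +5.1 kcal/mol to +6.4 kcal/mol holds eight of ten; among those counted, this step lies over that span. With a further step of this class in hand, add 5.6 kcal/mol to its reaction energy at B3LYP-D3(BJ)/def2-SVP to estimate the one at B3LYP-D3(BJ)/def2-TZVP, allowing 0.8 kcal/mol (how far the span above reaches from its median); what the margin covers is the shift's spread among the counted steps, not the error of either level. This step by the rule: -96.3 kcal/mol plus 5.6 kcal/mol comes to -90.7 kcal/mol; the value computed at B3LYP-D3(BJ)/def2-TZVP is -89.1 kcal/mol; 1.6 kcal/mol apart, outside the margin. With the geometries unchanged, a better level, ωB97M-V/def2-TZVP, gives this step a reaction energy of -98.7 kcal/mol.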